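Let us begin with what the forecaster could see: the two structures, the bonds that change, the level and the medium. It saw no number from the calculation. We put the step on the board as it saw it: `C[S:5][O:8][C:7](C)(C)[C:4]#[C:3]c1ccccc1>>C[S@@:5](=[O:8])[C:3](c1ccccc1)=[C:4]=[C:7](C)C`. As drawn, from left to right, this step is a [2,3]-sigmatropic rearrangement of a propargylic sulfenate to an allenyl sulfoxide.

Let us read the drawing slowly. On the left, sulfur S5 carries a methyl group and is bonded to O8. O8 is bonded to C7, which carries two methyl groups and is joined to the alkyne carbon C4. C4 is triple-bonded to C3, and C3 bears the phenyl ring. On the right, S5 is bonded to C3, O8 is bonded to sulfur alone, and C3, C4 and C7 make up the allene. So C3-S5 forms and C7-O8 breaks, and the reacting atoms C3, C4, C7, O8 and S5 form a ring of five atoms at the transition state.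

Now the reasoning. The forecaster reasoned that both bond events would happen in one cycle. It pictured a transition state in which neither partial bond would be close to its final length. The forecaster argued that the two methyl groups on C7 would let C7-O8 loosen readily. The forecaster reasoned that the phenyl ring on C3 would lower the cost of forming C3-S5. The forecaster expected the sulfur-oxygen bond to gain much strength. The forecaster concluded that the transition state should be early, with the geometry closer to the sulfenate than to the sulfoxide. The forecaster guessed one figure for the barrier and one length for each of the two bonds.

Now we turn to the calculation. The transition state has a single imaginary frequency of 233i cm-1. Along the path the bonds change in one stage.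

Take the bond that forms. On the board we write C3-S5 at 1.87 Å at the product end of the path, and next to it C3-S5 at 2.39 Å at the transition state. The forecast of 2.45 Å for C3-S5 came out 0.06 Å too long, which counts as a hit.

Now the bond that breaks. Here we write C7-O8 at 1.45 Å at the reactant end of the path, and next to it C7-O8 at 1.97 Å at the transition state. The forecast of 1.95 Å for C7-O8 came out 0.02 Å too short, which counts as a hit.

Next come the energies. Unless the sentence names something else, read every energy as free energy (low modes after Grimme, 1 M) at ωB97M-V/def2-TZVP on geometries from B3LYP-D3(BJ)/def2-SVP in the gas phase and every barrier as measured from the minimum at the reactant end of the path. Across the step we get a reaction energy of -1.0 kcal/mol at ωB97M-V/def2-TZVP//B3LYP-D3(BJ)/def2-SVP in the gas phase, in free energy (low modes after Grimme, 1 M), between the minima at the two ends of the path. For the height of the path the calculation gives a 20.9 kcal/mol barrier at ωB97M-V/def2-TZVP//B3LYP-D3(BJ)/def2-SVP in the gas phase, in free energy (low modes after Grimme, 1 M), above the minimum at the reactant end of the path. The blind forecast of 20.0 kcal/mol for the barrier in free energy (low modes after Grimme, 1 M) above the minimum at the reactant end of the path at ωB97M-V/def2-TZVP//B3LYP-D3(BJ)/def2-SVP in the gas phase came out 0.9 kcal/mol too low, which counts as a hit.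

How far have the bonds come at the transition state? By bond order is meant the Wiberg bond order in the IAO basis, by charge the IAO charge, at B3LYP-D3(BJ)/def2-SVP. We look at the sulfur and the oxygen of the ring. We note S5 with a charge of 0.32 e at the reactant end of the path and O8 with a charge of -0.51 e. Next to these go S5 with a charge of 0.65 e at the transition state and O8 with a charge of -0.69 e.

Then the bonds. The two drawn as changing show a C3-S5 bond order of 0.33 and a C7-O8 bond order of 0.40. Around the ring we also find a C4-C7 bond order of 1.36, an O8-S5 bond order of 1.13 and a C3-C4 bond order of 2.29.

Now the motion itself. C3-S5 makes up 45% of the stretching of the two forming and breaking bonds in the imaginary mode, and C7-O8 makes up 55% of the stretching of the two forming and breaking bonds in the imaginary mode.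

Last, the progress of each bond. C3-S5 has made 43% of its change in bond order at the transition state, and C7-O8 has made 57% of its change in bond order. On average the two forming and breaking bonds stand at 50% of their change in bond order, with a synchronicity of 0.86 at the transition state. The blind forecast that the transition state would be early does not hold: the transition state is central.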